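What could the forecaster see, and what was hidden from it? It had the two drawn structures, `C[C:5](=O)[CH:8](N)[C:6](N)=[O:1]` and `CC(=O)O/C(N)=C/N`, the list of bonds that change, and the name of the method. It had no length, no bond order and no energy from the calculation.

What do the structures alone say? The acetyl carbon C5 is bonded to the saturated carbon C8. That carbon also carries an amino group and the amide carbon C6, and C6 holds the oxygen O1. In the product C5 sits on O1. The bond C8-C5 breaks and the bond C5-O1 forms. C8-C6 rises to a double bond, and C6-O1 drops to a single bond. The atoms C5, C8, C6 and O1 close a ring of four atoms at the transition state, and the acetyl group moves across it from carbon to oxygen.

How did the forecaster get from there to its guesses? The forecaster reasoned that a ring of four atoms is a costly frame for a shift of an acyl group. It thought that such a shift has no good orbital pathway. It expected some help from the acetyl oxygen, which could take up negative charge. It also expected the two amino groups to push electron density toward C6 and C8. The forecaster judged that these aids would reduce the cost without removing it, so it expected a very high barrier. On the position of the saddle point, the forecaster assumed that a ketone and an amide would be about as stable as an ester and an enamine, so the transition state should lie near the middle of the path. On the geometry, it expected both partial bonds to C5 to be long and alike. The forecaster thought that the new bond to oxygen would be the shorter of the two because oxygen is the smaller atom.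

What has to be known next? The distances come before anything else. The starting structure has C8-C5 measuring 1.55 Å at the reactant end of the path, and the path closes with C5-O1 measuring 1.35 Å at the product end of the path. Between those ends the calculation gives C5-O1 at 1.69 Å and C8-C5 at 2.15 Å at the transition state. As for the course between the two minima, the path runs in one stage.

How much bonding stands behind those distances? A convention is needed here: bond orders are Wiberg bond orders in the IAO basis and charges are IAO charges, at B3LYP-D3(BJ)/def2-SVP. The saddle point then shows C5-O1 with a bond order of 0.54 at the transition state and C8-C5 with a bond order of 0.34. The other two ring bonds appear as C8-C6 with a bond order of 1.23 and C6-O1 with a bond order of 1.22. Counted as progress, C5-O1 has made 51% of its change in bond order, and C8-C5 has made 65% of its change in bond order. For the pair, on average the two forming and breaking bonds stand at 58% of their change in bond order.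

Where does the charge sit while the acetyl group is in transit? At the start the calculation gives C5 with a charge of 0.38 e at the reactant end of the path, C8 with a charge of -0.10 e and O1 with a charge of -0.51 e. At the saddle point it gives C5 with a charge of 0.46 e at the transition state, C8 with a charge of -0.23 e and O1 with a charge of -0.45 e.

How high is the climb, and how is it counted? For everything that comes now, the level is ωB97M-V/def2-TZVP//B3LYP-D3(BJ)/def2-SVP in the gas phase and the energies are given in electronic energy, unless something else is named; a barrier is counted from the minimum at the reactant end of the path. Does the answer depend on the functional? The calculation gives a direct reply: on this one geometry the barrier in electronic energy above the minimum at the reactant end of the path in the gas phase comes to 55.7 kcal/mol at B3LYP-D3(BJ)/def2-SVP, 56.3 kcal/mol at M06-2X/def2-TZVP and 56.5 kcal/mol at ωB97M-V/def2-TZVP. The two ends of the path are separated by a reaction energy of 20.1 kcal/mol in electronic energy between the minima at the two ends of the path at ωB97M-V/def2-TZVP//B3LYP-D3(BJ)/def2-SVP in the gas phase. At this level the step is more uphill than the forecaster expected when it took the two ends to be about equally stable.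

What became of each guess? On the new bond to oxygen: the blind forecast of 1.95 Å for C5-O1 at the transition state came out 0.26 Å too long. On the bond that the acetyl carbon gives up: the forecast of 2.05 Å for C8-C5 came out 0.10 Å too short, which counts as a hit. On where the saddle point lies: the blind forecast that the transition state would be central holds: the saddle point is central. On the height: the blind forecast of 50.0 kcal/mol for the barrier in electronic energy above the minimum at the reactant end of the path at ωB97M-V/def2-TZVP//B3LYP-D3(BJ)/def2-SVP in the gas phase came out 6.5 kcal/mol too low.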